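Notes to self on this cycloaddition forecast. The forecaster could see the two structures, the bonds that change, the level, the medium and what was being asked. It could see no number from the calculation: no energy, no length, no bond order. So start where it started, with the drawing.

The reaction as drawn is `[CH2:3]=[O+:9][O-:4].C[Si](C)(C)O[CH:5]=[CH2:8]>>C[Si](C)(C)O[C@H:5]1[CH2:3][O:9][O:4][CH2:8]1`. The step drawn here, read from left to right, is a 1,3-dipolar cycloaddition of a carbonyl oxide to an alkene. Partner A is `[CH2:3]=[O+:9][O-:4]`, which bears C3, O4 and O9, and partner B is `[CH2:8]=[CH:5]O[Si](C)(C)C`, which bears C5 and C8.

Reading the labels: C3 is the carbon of the dipole, O9 is its middle oxygen and O4 is its terminal oxygen. In the alkene, C5 carries the trimethylsiloxy group and C8 is the methylene end. Two bonds form, C3-C5 and O4-C8. C3-O9 drops to a single bond, and C5-C8 drops to a single bond as well. The drawn product is a ring of five atoms with an oxygen-oxygen link in it, and the siloxy group stays on the ring.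

The forecaster pictured C3 as the electrophilic end of the dipole and O4 as its nucleophilic end. It reasoned that C8 should be the nucleophilic end of the alkene and that C5 should carry partial positive character. The forecaster concluded that the new bonds would pair the electrophilic C3 with the electron-poor C5 and the nucleophilic O4 with the electron-rich C8. It judged this pairing mismatched. The forecaster reasoned that the mismatch should push the barrier up and that the reactivity of the dipole should keep it in check.

For the lengths, the forecaster expected the filled orbital on O4 to reach for the larger lobe of the alkene, which it mistakenly placed on C8 (the empty orbital that O4 donates into is larger on C5), so it reasoned that O4-C8 should be the further developed bond. The forecaster thought C3-C5 should stay the longer bond because the siloxy group on C5 and the weaker electronic pairing would slow it. The forecaster concluded that one developed bond, one long bond and a barrier of that height would place the transition state centrally on the path.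

Now the calculation. The level is ωB97M-V/def2-TZVP//B3LYP-D3(BJ)/def2-SVP in the gas phase and the energies are given in electronic energy, unless something else is named; a barrier is counted from the complex of the two partners. The computed climb comes out as an 8.1 kcal/mol barrier in electronic energy above the complex of the two partners at ωB97M-V/def2-TZVP//B3LYP-D3(BJ)/def2-SVP in the gas phase. The blind forecast of 11.0 kcal/mol for the barrier in electronic energy above the complex of the two partners at ωB97M-V/def2-TZVP//B3LYP-D3(BJ)/def2-SVP in the gas phase was 2.9 kcal/mol too high.

The whole step, end to end, has a reaction energy in electronic energy between the minima at the two ends of the path at ωB97M-V/def2-TZVP//B3LYP-D3(BJ)/def2-SVP in the gas phase that comes to -59.0 kcal/mol. On the cost of reshaping each partner, the electronic distortion energy of partner A at B3LYP-D3(BJ)/def2-SVP in the gas phase, 6.3 kcal/mol, is larger than that of partner B, 3.2 kcal/mol. Set against that stands an electronic interaction energy of -14.5 kcal/mol between the two distorted partners at the transition state at B3LYP-D3(BJ)/def2-SVP in the gas phase.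

Next the geometry of the saddle point, one new bond at a time. The optimised structure has a C3-C5 distance of 2.32 Å at the transition state. The forecast of 2.45 Å for C3-C5 was 0.13 Å too long, which counts as a hit. The oxygen end of the dipole sits at an O4-C8 distance of 2.28 Å. The forecast of 2.05 Å for O4-C8 was 0.23 Å too short. In the closed ring the calculation has a C3-C5 distance of 1.54 Å at the product end of the path and an O4-C8 distance of 1.41 Å.

Lengths alone leave the electronic side open. Bond orders are Wiberg bond orders in the IAO basis and charges are IAO charges, at B3LYP-D3(BJ)/def2-SVP. The saddle point carries a bond order of 0.27 for C3-C5 at the transition state and a bond order of 0.25 for O4-C8. The two old bonds of the partners come in at a bond order of 1.37 for C3-O9 and a bond order of 1.59 for C5-C8.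

How much charge has moved between the partners by then? Partner A has taken up 0.11 e of charge at the transition state, and partner B has given up 0.11 e of charge at the transition state.

And how far have the new bonds come? C3-C5 stands at 27% of its change in bond order at the transition state, and O4-C8 stands at 25% of its change in bond order. The two forming bonds have made 26% of their change in bond order on average. C3-C5 and O4-C8 are about equally far along at the transition state. The blind forecast that the transition state would be central does not hold: this is an early transition state.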